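The question is which bonds are new and which are gone when the two molecules of this step combine into one. The nitrone `C=CC[N+:7](=[CH2:9])[O-:5]` carries an allyl group on N7, which also bears O5 and the methylene end C9; N7 has the formal plus charge and O5 the formal minus charge. The partner `O=[N+]([O-])[CH:1]=[CH2:8]` is nitroethene: C1 bears the nitro group and one hydrogen, and C8 is its methylene end. The product is `C=CC[N:7]1[CH2:9][C@H:1]([N+](=O)[O-])[CH2:8][O:5]1`. The step drawn here, read from left to right, is a 1,3-dipolar cycloaddition of a nitrone to an alkene.

On the product side, two new bonds join the partners. C9-C1 forms, between the methylene carbon of the nitrone and the carbon that bears the nitro group. O5-C8 forms, between the oxygen of the nitrone and the methylene end of the alkene. C9-N7 drops to a single bond, and C1-C8 drops to a single bond. The drawing shows no bond lost outright. The ring runs N7, C9, C1, C8, O5 and back to N7, five atoms in all. C1 is drawn with a defined configuration, and N7 and O5 carry no formal charge in the product.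

The energies are electronic, in the gas phase; reaction energies are differences between the separate, relaxed molecules of the two sides; only the level of the energy changes: the geometries are those of B3LYP-D3(BJ)/def2-SVP. This step's reaction energy reads -33.5 kcal/mol at B3LYP-D3(BJ)/def2-SVP and -26.3 kcal/mol at B3LYP-D3(BJ)/def2-TZVP; that is a shift of +7.2 kcal/mol. Within the class, over 482 counted steps, the same change of level shifts the reaction energy by +7.3 kcal/mol in the median, by +6.2 kcal/mol to +8.4 kcal/mol in eight of ten; among those counted, this step lies inside that span. On a further step of the class, the class's rule gives its reaction energy at B3LYP-D3(BJ)/def2-TZVP as the one at B3LYP-D3(BJ)/def2-SVP plus 7.3 kcal/mol, give or take 1.1 kcal/mol, that span's farthest reach from its median; such a margin covers the move from one level to the other and says nothing of the error left at the second. Worked on this step, -33.5 kcal/mol plus 7.3 kcal/mol makes -26.2 kcal/mol; the value computed at B3LYP-D3(BJ)/def2-TZVP is -26.3 kcal/mol; 0.1 kcal/mol apart, inside the margin.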